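What could the forecaster see, and what stayed hidden? It saw the drawn structures, the list of bonds that change, the method and the medium. It saw no number at all. I start from the same place.

The reactant is `N[C:6](=O)/[C:4](N)=[C:9](/N)[OH:7]`. C6 is the carbamoyl carbon, and it hangs on the alkene carbon C4. C4 is double-bonded to C9. C9 carries the hydroxyl oxygen O7. The products are `N[C:9]#[C:4]N` and `N[C:6](=O)[OH:7]`. I read off what must happen. C6-O7 forms. C6-C4 breaks. C9-O7 breaks. The four reacting atoms close a ring of four at the saddle point. That is settled, and I move on.

Now the forecaster's reasoning. The forecaster pictured the carbamoyl carbon moving from carbon to oxygen while the oxygen lets go of its own carbon. It reasoned that a four-centre shift with three bonds changing at once should be very costly. The forecaster thought the hydroxyl oxygen a weak nucleophile, and it thought the carbon-carbon bond to be broken a strong one. The forecaster judged that the amino groups and the electrophilic amide carbon would help somewhat. From all this it expected a high barrier. The forecaster reasoned that the products would lie above the reactant, and it reasoned that they would be complete only once all three bonds had rearranged. It therefore expected a late transition state. The breaking carbon-carbon bond should then be well stretched. The new carbon-oxygen bond should be considerably advanced but still short of its final length.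

Now I turn to the geometry of the saddle point. The calculation gives lengths of 1.58 Å for C6-O7 and 1.59 Å for C6-C4 and 2.17 Å for C9-O7 at the transition state. For reference I take the ends of the path. The calculation gives C6-C4 measuring 1.45 Å at the reactant end of the path and C9-O7 measuring 1.31 Å. On the other side it gives C6-O7 measuring 1.35 Å at the product end of the path.

How far has each bond come? I need a convention here: bond orders are Wiberg bond orders in the IAO basis and charges are IAO charges, at B3LYP-D3(BJ)/def2-SVP. By the calculation, C6-O7 has covered 63% of the way to its product bond order at the transition state. Next, C6-C4 has covered 31% of the way to its product bond order. Then, C9-O7 has covered 82% of the way to its product bond order. On the two bonds at C6, C6-O7 is further along than C6-C4 at the transition state. On the two breaking bonds, the bond order of C6-C4 at the transition state, 0.78, is larger than that of C9-O7, 0.22. As an average, the three forming and breaking bonds have made 59% of their change in bond order on average at the transition state.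

Now the energy. The convention comes in here: energies are given in electronic energy at M06-2X/def2-TZVP//B3LYP-D3(BJ)/def2-SVP in the gas phase, unless something else is named, and a barrier is counted from the minimum at the reactant end of the path. The calculation gives a barrier of 94.0 kcal/mol in electronic energy above the minimum at the reactant end of the path at M06-2X/def2-TZVP//B3LYP-D3(BJ)/def2-SVP in the gas phase. For the whole step it gives a reaction energy of 42.1 kcal/mol in electronic energy between the minima at the two ends of the path at M06-2X/def2-TZVP//B3LYP-D3(BJ)/def2-SVP in the gas phase.

I go through the guesses one by one. On the height of the climb, the blind forecast of 54.0 kcal/mol for the barrier in electronic energy above the minimum at the reactant end of the path at M06-2X/def2-TZVP//B3LYP-D3(BJ)/def2-SVP in the gas phase came out 40.0 kcal/mol too low. On the place of the saddle point along the path, the blind forecast that the transition state would be late does not hold: this is a central transition state. On the forming bond, the blind forecast of 1.85 Å for C6-O7 at the transition state came out 0.27 Å too long. On the breaking carbon-carbon bond, the forecast of 2.05 Å for C6-C4 came out 0.46 Å too long.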